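A: Start with the drawn molecule, `N/[N:6]=[C:1](N)/[CH:2]=[CH:3]\N`. C1 bears an amino group and is double-bonded to N6, which itself bears an amino group. C2 and C3 are joined by a double bond, and C3 bears a further amino group.

B: A chain of four reacting atoms, then, N6, C1, C2 and C3. Which ways can it close?

A: Two kinds of closure are drawn. On path 2, C1-C3 forms and C2-N6 forms, while C2-C3 drops to a single bond and C1-N6 drops to a single bond. The product is the bicycle `NC1C2N(N)C12N`, two three-membered rings sharing one edge.

B: And the other kind?

A: A single new bond, C3-N6, closes a four-membered ring. C1-C2 rises to a double bond, C2-C3 drops to a single bond, and C1-N6 drops to a single bond. Path 3 is drawn to `N[C:1]1=[CH:2][CH:3](N)[N:6]1N`, path 1 to `N[C:1]1=[CH:2][C@@H:3](N)[N:6]1N`, where the centre at C3 is specified. These paths are one and the same reaction, which gives both enantiomers, and any gap between their numbers comes only from the shapes of the structures computed, not from the hand or stereo mark drawn.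

B: The open questions: how far have the new bonds come at each saddle point, where does charge sit, and how high is each barrier?

A: A word on terms: by bond order is meant the Wiberg bond order in the IAO basis, by charge the IAO charge, at B3LYP-D3(BJ)/def2-SVP. On path 2 two bonds are being made, and C1-C3 is further along than C2-N6 at the transition state of path 2.

B: How far along overall?

A: On average the two forming bonds stand at 66% of their change in bond order at the transition state of path 2, and the calculation finds a synchronicity of 0.50 at the transition state of path 2. As for its place along the path, the transition state of path 2 is late.

B: And the ring closures through C3-N6?

A: There the transition state of path 3 is central, and the transition state of path 1 is central.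

B: C3 takes a new bond on every path. What charge does it bear?

A: Side by side, in rising order of the charge on C3 at the transition state: path 2, 0.00 e; path 1, 0.10 e, and path 3, 0.10 e, about the same.

B: And N6?

A: The saddle points have N6 with a charge of -0.15 e at the transition state of path 2, N6 with a charge of -0.31 e at the transition state of path 3 and N6 with a charge of -0.31 e at the transition state of path 1.

B: Now the energies. By what convention?

A: For these, what follows is electronic energy at ωB97M-V/def2-TZVP on geometries from B3LYP-D3(BJ)/def2-SVP in the gas phase wherever nothing else is named, with each barrier counted from the minimum at the reactant end of the path. The three barriers come out, in rising order of the barrier in electronic energy above the minimum at the reactant end of the path at ωB97M-V/def2-TZVP//B3LYP-D3(BJ)/def2-SVP in the gas phase: path 1, 50.8 kcal/mol, and path 3, 50.8 kcal/mol, about the same; path 2, 87.7 kcal/mol.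

B: What separates the two kinds of closure?

A: In the computed numbers, the barrier in electronic energy above the minimum at the reactant end of the path at ωB97M-V/def2-TZVP//B3LYP-D3(BJ)/def2-SVP in the gas phase of path 3 lies 36.9 kcal/mol below that of path 2.

B: Where do the products lie?

A: The three paths stand, in rising order of the reaction energy in electronic energy between the minima at the two ends of the path at ωB97M-V/def2-TZVP//B3LYP-D3(BJ)/def2-SVP in the gas phase: path 1, 29.6 kcal/mol, and path 3, 29.6 kcal/mol, about the same; path 2, 65.1 kcal/mol.

B: Does the geometry's own level give another barrier for path 2?

A: The optimised structures yield a barrier on path 2 of 92.8 kcal/mol in electronic energy above the minimum at the reactant end of the path at B3LYP-D3(BJ)/def2-SVP in the gas phase.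

B: That leaves the two paths that share their bond changes. How far apart are they?

A: For this pair, the barrier in electronic energy above the minimum at the reactant end of the path at ωB97M-V/def2-TZVP//B3LYP-D3(BJ)/def2-SVP in the gas phase of path 3 and that of path 1 lie 0.0 kcal/mol apart, which counts as about the same.

B: And the verdict between them?

A: On that, path 3 and path 1 are the same reaction, so there is no winner to name.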